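`Fc1c(F)c(F)c([N:3]=[N+:2]=[N-:4])c(F)c1F.C[C:7](C)=[CH2:1]>>C[C:7]1(C)[N:3](c2c(F)c(F)c(F)c(F)c2F)[N:2]=[N:4][CH2:1]1`

`C[N:3]=[N+:2]=[N-:4].C[C:7](C)=[CH2:1]>>C[N:3]1[N:2]=[N:4][CH2:1][C:7]1(C)C`

The two reactions drawn here belong to one class: read from left to right, each is a 1,3-dipolar cycloaddition of an azide to an alkene.

One change separates the two drawings: the group on N3, a pentafluorophenyl ring in the pentafluorophenyl member and a plain methyl group in the methyl member. In the pentafluorophenyl group, one carbon of a benzene ring is bonded to N3, and the other five ring carbons each carry a fluorine. Everything else is shared. Each azide is a chain of three nitrogens, N3, N2 and N4, with the formal positive charge on N2 and the formal negative charge on N4. The partner in both members is isobutene: C1 is the methylene end of the double bond, and C7 is the other end, carrying two methyl groups.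

Two bonds form: N3-C7 and N4-C1. No bond is drawn as breaking outright. N3-N2 drops to a single bond, and C7-C1 drops to a single bond.

Worth remembering where the group sits: directly on a reacting atom. N3 takes the new bond to C7. Nothing within the group changes as drawn, and neither does its bond to N3.

Each product is a triazoline, a ring of five atoms: N3, N2, N4, C1 and C7. The ring has a double bond between N2 and N4. C1 is now a ring methylene bonded to N4, and C7 keeps its two methyl groups and stands next to N3, which carries the varied group.

Every barrier below is an electronic energy in the gas phase; one set of geometries, from B3LYP-D3(BJ)/def2-SVP, serves both levels; a gap is called only where it is larger than 1.0 kcal/mol; a barrier means, for both members, the height above the separated molecules.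

At M06-2X/def2-TZVP one finds a barrier of 20.3 kcal/mol for the pentafluorophenyl member and of 23.4 kcal/mol for the methyl member: the pentafluorophenyl member has the lower one, by 3.1 kcal/mol.

At ωB97M-V/def2-TZVP the barrier is 17.5 kcal/mol for the pentafluorophenyl member and 21.1 kcal/mol for the methyl member: the two lie 3.6 kcal/mol apart, and the pentafluorophenyl member has the lower barrier.

The pentafluorophenyl member's barrier moves by -2.8 kcal/mol from M06-2X/def2-TZVP to ωB97M-V/def2-TZVP, the methyl member's by -2.3 kcal/mol; taken as the methyl member's barrier less the pentafluorophenyl member's, the gap is +3.1 kcal/mol at M06-2X/def2-TZVP and +3.6 kcal/mol at ωB97M-V/def2-TZVP, a move of 0.5 kcal/mol.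

Over 490 counted pairs, made of 505 reactions of this class, barriers move by 2.3 kcal/mol in the median, gaps by 0.2 kcal/mol, each taken without its sign; in eight of ten pairs the gap moves by 0.4 kcal/mol at most; counted over the 271 pairs whose gap is called at M06-2X/def2-TZVP: the same order at ωB97M-V/def2-TZVP in 256, the other order in none, too close to call in 15; this pair is among those counted.

When a further pair of the class is taken up, take the gap at M06-2X/def2-TZVP as the estimate of the gap at ωB97M-V/def2-TZVP, usually to within 0.4 kcal/mol; the barriers themselves move at least twice as far: 2.3 kcal/mol in the median against 0.2 kcal/mol; these numbers are on the change of level alone, not on how true either level is.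

This pair's gap moves by 0.5 kcal/mol, beyond the 0.4 kcal/mol that eight of ten keep; the order of the two holds, with the pentafluorophenyl member the lower at M06-2X/def2-TZVP as at ωB97M-V/def2-TZVP.

How often such an estimate holds was counted on some computed cases of the class; for further cases it may hold less often.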